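`C[C:2](=O)[O:1]/[CH:3]=[N:7]/C(F)F>>C[C:2](=O)[N:7](C(F)F)[CH:3]=[O:1]`

`CC(C)/[N:7]=[CH:3]/[O:1][C:2](C)=O>>CC(C)[N:7]([C:2](C)=O)[CH:3]=[O:1]`

The two reactions drawn here belong to one class: read from left to right, each is a Mumm rearrangement.

Same in the difluoromethyl member and the isopropyl member: an acetyl group, with C2 as its carbonyl carbon, is bound through O1 to C3, and C3 carries one hydrogen and a double bond to N7. The N7-C2 bond forms and the O1-C2 bond breaks, so the acetyl group passes from O1 to N7. C2 keeps its methyl and its carbonyl oxygen. C3-O1 rises to a double bond and C3-N7 drops to a single bond. The one group that differs stands directly on N7, an atom that gains a bond: difluoromethyl in the difluoromethyl member, isopropyl in the isopropyl member. Its own bonds are drawn alike on both sides. Each product has three groups on N7: the acetyl group, a formyl group made of C3 and O1, and the group that differs.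

The geometries come from the gas phase for both media; a gap is called only where it is larger than 1.0 kcal/mol; either member's barrier starts from the reactant at its lowest located minimum; the barriers are told in electronic energy, all of them at B3LYP-D3(BJ)/def2-SVP.

In the gas phase, the difluoromethyl member has a barrier of 23.7 kcal/mol and the isopropyl member one of 23.5 kcal/mol; at 0.2 kcal/mol apart the two are too close to call.

The difluoromethyl member's barrier stands at 24.1 kcal/mol and the isopropyl member's at 22.7 kcal/mol in a conductor-like polarizable continuum model of acetonitrile; between the two lies a gap of 1.4 kcal/mol, the isopropyl member being the lower.

From the gas phase to the conductor-like model of acetonitrile the difluoromethyl member's barrier moves by +0.4 kcal/mol and the isopropyl member's by -0.8 kcal/mol; the gap, the isopropyl member's barrier less the difluoromethyl member's, goes from -0.2 kcal/mol to -1.4 kcal/mol: a move of 1.2 kcal/mol.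

Across 136 counted pairs of 109 reactions in this class, barriers move by 0.7 kcal/mol in the median, gaps by 0.5 kcal/mol, each taken without its sign; in eight of ten pairs the gap moves by 1.0 kcal/mol at most; the order that is called in the gas phase, in 70 pairs, stands in the conductor-like model of acetonitrile in 51, is turned round in none and is too close to call in 19; the count holds this pair too.

Where a further pair of the class comes in, what the gap is in the gas phase serves as the estimate in the conductor-like model of acetonitrile, and 1.0 kcal/mol is what eight of ten keep within; the barriers themselves move somewhat further: 0.7 kcal/mol in the median against 0.5 kcal/mol, less than twice as far; none of these numbers says how accurate the continuum model is.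

For this pair the gap's move is 1.2 kcal/mol: beyond the 1.0 kcal/mol of eight in ten; the order of the two is too close to call in the gas phase and called in the conductor-like model of acetonitrile, with the isopropyl member the lower.

How often such an estimate holds was counted on some computed cases of the class; for further cases it may hold less often.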